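`C/[N+:9]([CH2-:2])=[CH:3]/C.c1coc([C:7]#[CH:4])n1`

What does exchanging the group on C7 do to the barrier of this cycloaddition, and what differs at the transition state?

The reaction as drawn is `C/[N+:9]([CH2-:2])=[CH:3]/C.c1coc([C:7]#[CH:4])n1>>C[N:9]1[CH2:2][C:7](c2ncco2)=[CH:4][C@@H:3]1C`. The ylide `C/[N+:9]([CH2-:2])=[CH:3]/C` has a methylene end at C2 and a methyl group on C3, and N9 between them carries another methyl group. It is the same in both members. The oxazol-2-yl alkyne `c1coc([C:7]#[CH:4])n1` has a hydrogen on C4 and the ring on C7. In the other member the alkyne is `COC(=O)C[C:7]#[CH:4]`: C4 again has a hydrogen, and C7 has the (methoxycarbonyl)methyl group, with a methylene between the triple bond and the ester group. The bonds C3-C4 and C2-C7 form, and the product has a ring of five atoms. The group that varies stands on C7, an atom that gains a bond.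

The forecaster reasoned that the ylide carried only alkyl groups, so the empty orbital of the alkyne should govern the rate. It reasoned that the methylene cut the ester group off from the triple bond and that this alkyne would be a poor partner. The oxazol-2-yl ring was thought to lower that empty orbital through conjugation. The forecaster expected the oxazol-2-yl member to have the lower barrier. It guessed a gap of the order seen between an unactivated alkyne and one with a conjugating electron-withdrawing aryl group.

Unless the sentence names something else, read every energy as electronic energy at ωB97M-V/def2-TZVP on geometries from B3LYP-D3(BJ)/def2-SVP in the gas phase and every barrier as measured from the separated molecules. The blind forecast that the oxazol-2-yl member would have the lower barrier holds: the barrier in electronic energy above the separated molecules at ωB97M-V/def2-TZVP//B3LYP-D3(BJ)/def2-SVP in the gas phase for the oxazol-2-yl member, -2.1 kcal/mol, is lower than that for the (methoxycarbonyl)methyl member, -0.1 kcal/mol. On the size of the gap, the blind forecast of 4.0 kcal/mol for the gap by which the oxazol-2-yl member would lie below the other, both barriers taken in electronic energy above the separated molecules at ωB97M-V/def2-TZVP//B3LYP-D3(BJ)/def2-SVP in the gas phase, came out 2.0 kcal/mol too large, which counts as a hit. For the exchange on C7 itself, the barrier in electronic energy above the separated molecules at ωB97M-V/def2-TZVP//B3LYP-D3(BJ)/def2-SVP in the gas phase of the oxazol-2-yl member lies 2.0 kcal/mol below that of the (methoxycarbonyl)methyl member.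

For the transition states, charges are IAO charges and bond orders are Wiberg bond orders in the IAO basis, at B3LYP-D3(BJ)/def2-SVP. The transition state is early in both members. How evenly do the new bonds C2-C7 and C3-C4 form? The synchronicity at the transition state of the (methoxycarbonyl)methyl member, 0.97, is larger than that at the transition state of the oxazol-2-yl member, 0.74. Bond by bond, C3-C4 and C2-C7 are about equally far along at the transition state of the (methoxycarbonyl)methyl member. The two members are about the same in the mean share of their change in bond order that the two forming bonds have made and the charge on C3, all at the transition state. As for where the step ends, the reaction energy in electronic energy between the separate, relaxed molecules of the two sides at ωB97M-V/def2-TZVP//B3LYP-D3(BJ)/def2-SVP in the gas phase for the oxazol-2-yl member, -91.8 kcal/mol, is lower than that for the (methoxycarbonyl)methyl member, -87.2 kcal/mol.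

The charges on the carbons that gain bonds come next, beginning with C7, the atom that bears the group. C7 carries -0.09 e on C7 at the transition state of the oxazol-2-yl member beside -0.07 e on C7 at the transition state of the (methoxycarbonyl)methyl member. At C2, the charge on C2 at the transition state of the oxazol-2-yl member, -0.30 e, is more positive than that at the transition state of the (methoxycarbonyl)methyl member, -0.33 e. At C4, the charge on C4 at the transition state of the (methoxycarbonyl)methyl member, -0.27 e, is more negative than that at the transition state of the oxazol-2-yl member, -0.21 e.

Does the charge on C4 at the transition state go along with the barrier in this pair?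

In this pair the lower barrier in electronic energy above the separated molecules at ωB97M-V/def2-TZVP//B3LYP-D3(BJ)/def2-SVP in the gas phase goes with the less negative charge on C4 at the transition state.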